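The bonds to be broken in `CC[C@:1]1(C=O)[CH2:2][C:9](=O)[O:6]1>>CC[C:1](C=O)=[O:6].O=[C:9]=[CH2:2]` are C2-C1 and O6-C9, and no new bond joins atoms that were apart; C2-C9 and C1-O6 each rise to a double bond instead. The reactant `CC[C@:1]1(C=O)[CH2:2][C:9](=O)[O:6]1` is a beta-lactone, a four-membered ring with one oxygen in it. Going round the ring, C1 is bonded to C2, C2 to C9, C9 to O6 and O6 back to C1. C1 is a stereocentre and carries an ethyl group and a formyl group besides its two ring bonds. C2 is a methylene, and C9 is the carbonyl carbon of the lactone, with an oxygen outside the ring. C2-C1 and O6-C9 stand opposite each other in the ring, so cutting both leaves two fragments of two ring atoms each. One fragment holds C1 and O6. It keeps the ethyl and formyl groups and is `CC[C:1](=[O:6])C=O`, in which C1 is a ketone carbon next to the aldehyde group, and O6 is a carbonyl oxygen bonded to C1 alone. The other fragment holds C2 and C9. It is ketene, `[CH2:2]=[C:9]=O`, in which C2 is the methylene end and C9 bears two double bonds, one to C2 and one to the oxygen it already carried. No hydrogen moves, and the formyl and ethyl groups stay as they are. As drawn, the step is the reverse of adding ketene across the ketone carbonyl group. At the saddle point between the ring and the two fragments, the carbonyl of the formyl group is s-trans to the forming C1-O6 double bond. How high does that saddle point stand?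

Energies are electronic, at B3LYP-D3(BJ)/def2-SVP; the barrier is counted from the minimum at the reactant end of the path; each number in a solvent rests on single points at the gas-phase geometries and is set against the gas phase; 0.5 kcal/mol or less counts as about the same. For this fragmentation the calculation finds a barrier of 52.1 kcal/mol in the gas phase. Acetonitrile raises the barrier by 2.3 kcal/mol in the conductor-like model and raises it by 2.7 kcal/mol in SMD. Toluene raises the barrier by 1.3 kcal/mol in the conductor-like model and raises it by 1.4 kcal/mol in SMD. Acetonitrile leaves the barrier 1.0 kcal/mol above where toluene leaves it, both in the conductor-like model. By charge is meant the IAO charge. The labelled atoms are C1, C2, C9 and O6, the four atoms of the drawn ring, and at them C2-C1 and O6-C9 break, and C2-C9 and C1-O6 each rise to a double bond. Signs aside, the labelled atoms bear 0.24 e more charge at the transition state than at the reactant end of the path. Of every 100 steps computed alike whose labelled atoms bear over 0.10 e more charge, signs aside, at the transition state, acetonitrile in the conductor-like model lowers the barrier in 64, leaves it about the same in 21 and raises it in 15: this step is one of the 15 with the higher barrier; in SMD acetonitrile raises this step's barrier.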